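Start with the alkyne `[CH:9]#[C:6]C(C)(C)c1ccc(F)cc1`. Its terminal carbon, C9, carries one hydrogen. Its inner carbon, C6, is joined to a quaternary carbon that bears two methyl groups and a para-fluorophenyl ring. And the partner? In `C[S:5][OH:7]`, S5 carries a methyl group and O7, and O7 carries the hydrogen H7. Now you can write out the whole step: `CC(C)(c1ccc(F)cc1)[C:6]#[CH:9].C[S:5][OH:7]>>CC(C)(c1ccc(F)cc1)/[CH:6]=[CH:9]/[S@:5](C)=[O:7]`. As drawn, from left to right, this step is a syn addition of a sulfenic acid to an alkyne over five centres, giving the vinyl sulfoxide. What has to change? C6-H7 forms, C9-S5 forms and O7-H7 breaks, while C6-C9 is drawn triple on the left and double on the right.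

How high is the saddle point between these two ends? And when you say "the barrier", which number do you mean? To begin, you need a convention: unless something else is named, an energy here is an electronic energy at ωB97M-V/def2-TZVP on geometries from B3LYP-D3(BJ)/def2-SVP in the gas phase and a barrier is counted from the separated molecules. On that footing the step has a 15.0 kcal/mol barrier at ωB97M-V/def2-TZVP//B3LYP-D3(BJ)/def2-SVP in the gas phase, in electronic energy, above the separated molecules.

Now go through the kinds of energy. Next in line comes a 13.7 kcal/mol barrier at ωB97M-V/def2-TZVP//B3LYP-D3(BJ)/def2-SVP in the gas phase, in electronic energy with zero-point energy, above the separated molecules. The enthalpy of activation is the enthalpy of the saddle point minus the enthalpy of the separated molecules. For this step the calculation has a 13.1 kcal/mol barrier at ωB97M-V/def2-TZVP//B3LYP-D3(BJ)/def2-SVP in the gas phase, in enthalpy, above the separated molecules. And free energy? Here you find a 25.7 kcal/mol barrier at ωB97M-V/def2-TZVP//B3LYP-D3(BJ)/def2-SVP in the gas phase, in free energy (harmonic, 1 atm), above the separated molecules. Replace the harmonic treatment of the low modes and you have a 26.8 kcal/mol barrier at ωB97M-V/def2-TZVP//B3LYP-D3(BJ)/def2-SVP in the gas phase, in free energy (low modes after Grimme, 1 atm), above the separated molecules. Change the standard state and you arrive at a 23.8 kcal/mol barrier at ωB97M-V/def2-TZVP//B3LYP-D3(BJ)/def2-SVP in the gas phase, in free energy (harmonic, 1 M), above the separated molecules. With both changes in place, the step shows a 24.9 kcal/mol barrier at ωB97M-V/def2-TZVP//B3LYP-D3(BJ)/def2-SVP in the gas phase, in free energy (low modes after Grimme, 1 M), above the separated molecules.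

What if you keep the geometries and change the method? With the saddle point and the minima on both sides kept as optimised at B3LYP-D3(BJ)/def2-SVP, the barrier in electronic energy above the separated molecules in the gas phase comes to 9.1 kcal/mol at B3LYP-D3(BJ)/def2-SVP, 9.5 kcal/mol at B3LYP-D3(BJ)/6-31G(d), 7.4 kcal/mol at PBE0-D3(BJ)/def2-TZVP, 14.7 kcal/mol at ωB97X-D/def2-TZVP and 15.0 kcal/mol at ωB97M-V/def2-TZVP. How far does each move from the geometry's own level? Take them in turn. With B3LYP-D3(BJ)/def2-SVP as the reference, B3LYP-D3(BJ)/6-31G(d)//B3LYP-D3(BJ)/def2-SVP moves the barrier, counted from the separated molecules, by no more than 0.4 kcal/mol, in electronic energy in the gas phase: the two values count as about the same. Next, with B3LYP-D3(BJ)/def2-SVP as the reference, PBE0-D3(BJ)/def2-TZVP//B3LYP-D3(BJ)/def2-SVP gives a barrier, counted from the separated molecules, that is 1.7 kcal/mol lower, in electronic energy in the gas phase. Then, with B3LYP-D3(BJ)/def2-SVP as the reference, ωB97X-D/def2-TZVP//B3LYP-D3(BJ)/def2-SVP gives a barrier, counted from the separated molecules, that is 5.6 kcal/mol higher, in electronic energy in the gas phase.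

And the surroundings? Take one medium, with two models. The barrier, counted from the separated molecules, rises by 1.6 kcal/mol on the way from the gas phase into a conductor-like polarizable continuum model of toluene, at B3LYP-D3(BJ)/def2-SVP, in electronic energy, and the barrier, counted from the separated molecules, rises by 1.2 kcal/mol on the way from the gas phase into the SMD (solvation model based on density) continuum model of toluene, at B3LYP-D3(BJ)/def2-SVP, in electronic energy. Now take the other medium. The barrier, counted from the separated molecules, rises by 2.6 kcal/mol on the way from the gas phase into a conductor-like polarizable continuum model of acetonitrile, at B3LYP-D3(BJ)/def2-SVP, in electronic energy, and the barrier, counted from the separated molecules, rises by 2.3 kcal/mol on the way from the gas phase into the SMD (solvation model based on density) continuum model of acetonitrile, at B3LYP-D3(BJ)/def2-SVP, in electronic energy.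

Where does the step lead? The step has a reaction energy of -15.5 kcal/mol at B3LYP-D3(BJ)/def2-SVP in the gas phase, in electronic energy, between the minima at the two ends of the path. The path shows a reaction energy of -23.2 kcal/mol at ωB97M-V/def2-TZVP//B3LYP-D3(BJ)/def2-SVP in the gas phase, in electronic energy, between the minima at the two ends of the path.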